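The forecaster could see the structures of the two molecules, the bonds that change, the level, the medium and what was asked. It could see no number of the calculation. The reaction as drawn runs `C[N:9]=[N+:7]=[N-:6].CC[N:8]=[C:4]=[S:1]>>CC/[N:8]=[c:4]1/[n:6][n:7][n:9](C)[s:1]1`.

As drawn, from left to right, this step is a 1,3-dipolar cycloaddition of an organic azide to an isothiocyanate. This way round at the carbon-sulfur double bond is computed here as a rival to the others; whether partners of these two kinds take it in an experiment is not said here. Partner A is `C[N:9]=[N+:7]=[N-:6]`, which bears N6, N7 and N9, and partner B is `CC[N:8]=[C:4]=[S:1]`, which bears S1, C4 and N8.

What can be read off the drawing? N6 carries the formal negative charge and N7 the formal positive charge, and N9 bears a methyl group. N8 bears an ethyl group and is joined to C4. Two bonds form as drawn, N6-C4 and N9-S1. The ring then runs from C4 through N6, N7, N9 and S1 back to C4. The product holds a five-membered ring.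

What would the forecaster make of the two new bonds? It mistook N6 for the nucleophilic end of the dipole, which in an azide is the substituted nitrogen, here N9, and it reasoned that C4 would be the electrophilic carbon. It expected a short, strong contact at N6-C4 from that pairing. It reasoned that bonds to the large sulfur atom would be long by nature, and it expected N9-S1 to stay considerably longer.

What of the height of the barrier? The forecaster reasoned that an alkyl azide would be a sluggish dipole that must bend. It thought that the carbon-sulfur double bond would be a soft acceptor, and it expected this to lower the cost. It expected the ethyl and methyl groups to add little.

And the look of the transition state? The forecaster judged that it would be central. It reasoned that both forming bonds would still be stretched and that the azide would be only partly bent, while the carbon-nitrogen contact would already be advanced.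

Now the sulfur end of the ring. The path ends with N9-S1 measuring 1.74 Å at the product end of the path. The optimised structure has N9-S1 measuring 2.37 Å at the transition state. The forecast of 2.60 Å for N9-S1 is 0.23 Å longer than the calculated value.

The carbon end comes next. The ring in the calculation has N6-C4 measuring 1.40 Å at the product end of the path. The optimised geometry has N6-C4 measuring 1.93 Å at the transition state. The forecast of 2.05 Å for N6-C4 is 0.12 Å longer than the calculated value and counts as a hit.

Bond orders are Wiberg bond orders in the IAO basis and charges are IAO charges, at B3LYP-D3(BJ)/def2-SVP. How far have the bonds come? The two new bonds show an N6-C4 bond order of 0.45 at the transition state and an N9-S1 bond order of 0.34. The bonds already present show an N7-N6 bond order of 2.04, an S1-C4 bond order of 1.45 and an N8-C4 bond order of 1.95. N9-S1 has made 37% of its change in bond order, and N6-C4 has made 39% of its change in bond order. On average the two forming bonds stand at 38% of their change in bond order. The calculation also has a synchronicity of 0.97 at the transition state. At the transition state, N6-C4 and N9-S1 are about equally far along. As for the position of the transition state on the path, the blind forecast that the transition state would be central does not hold: this is an early transition state.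

Which way does charge move between the partners? Partner A has given up 0.10 e of charge at the transition state, and partner B has taken up 0.10 e of charge at the transition state. On the frontier orbitals, the gap from the HOMO of partner B to the LUMO of partner A at B3LYP-D3(BJ)/def2-SVP, 5.8 eV, is smaller than the gap from the HOMO of partner A to the LUMO of partner B at B3LYP-D3(BJ)/def2-SVP, 7.0 eV.

What do the two partners pay to reach this shape? Barriers are counted from the complex of the two partners; unless something else is named they are given in free energy (harmonic, 1 atm), in the gas phase, at ωB97X-D/def2-TZVP//B3LYP-D3(BJ)/def2-SVP. The electronic distortion energy of partner A at B3LYP-D3(BJ)/def2-SVP in the gas phase, 22.7 kcal/mol, and that of partner B, 21.9 kcal/mol, are about the same. Next comes an electronic interaction energy of -13.7 kcal/mol between the two distorted partners at the transition state at B3LYP-D3(BJ)/def2-SVP in the gas phase.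

Where does the path end? The calculation has a reaction energy in free energy (harmonic, 1 atm) between the minima at the two ends of the path at ωB97X-D/def2-TZVP//B3LYP-D3(BJ)/def2-SVP in the gas phase that comes to 7.0 kcal/mol.

How high is the barrier? On the geometries optimised at B3LYP-D3(BJ)/def2-SVP, the saddle point's and those of the minima on both sides, the barrier in free energy (harmonic, 1 atm) above the complex of the two partners in the gas phase comes to 41.3 kcal/mol at B3LYP-D3(BJ)/def2-SVP, 45.8 kcal/mol at M06-2X/def2-TZVP, 43.5 kcal/mol at ωB97M-V/def2-TZVP, 45.5 kcal/mol at ωB97X-D/def2-SVP and 46.7 kcal/mol at ωB97X-D/def2-TZVP. The blind forecast of 28.0 kcal/mol for the barrier in free energy (harmonic, 1 atm) above the complex of the two partners at ωB97X-D/def2-TZVP//B3LYP-D3(BJ)/def2-SVP in the gas phase lies 18.7 kcal/mol under the calculated value.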